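`C[C:5](=O)[N:7](C)[CH:2](C)CO`

Student: How high is the barrier for this fragmentation, and how does the number depend on the level it is quoted at?

Tutor: Begin with the bonds. C5-H2 forms, C2-H2 breaks and N7-C5 breaks, all in the same step. In the reactant `C[C:5](=O)[N:7](C)[CH:2](C)CO` the nitrogen N7 carries three carbon groups: a methyl group, the acetyl carbon C5, and C2, which bears H2, a methyl group and the hydroxymethyl group. H2 passes across from C2 to C5. The acetyl fragment departs with H2 as `C[CH:5]=O`. What remains is `C/[N:7]=[C:2](\C)CO`, in which C2-N7 rises to a double bond. At the saddle point the reacting atoms H2, C2, N7 and C5 form a ring of four atoms.

Now to your question: what does it cost to reach that ring, and what does each level say about it? A convention is needed before any energy: what follows is electronic energy at B3LYP-D3(BJ)/def2-SVP in the gas phase wherever nothing else is named, with each barrier counted from the minimum at the reactant end of the path. The saddle point and the minima on both sides of it were optimised at that level, and each other level is a single point on those structures. For the climb itself the calculation gives a barrier in electronic energy above the minimum at the reactant end of the path at B3LYP-D3(BJ)/def2-SVP in the gas phase that comes to 77.8 kcal/mol. Across the step it finds a reaction energy of 24.9 kcal/mol in electronic energy between the minima at the two ends of the path at B3LYP-D3(BJ)/def2-SVP in the gas phase.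

Take next the level that differs in name only by the missing dispersion term. There the result is a barrier in electronic energy above the minimum at the reactant end of the path at B3LYP/def2-SVP//B3LYP-D3(BJ)/def2-SVP in the gas phase that comes to 77.9 kcal/mol. As a shift, set against B3LYP-D3(BJ)/def2-SVP, B3LYP/def2-SVP//B3LYP-D3(BJ)/def2-SVP moves the barrier, counted from the minimum at the reactant end of the path, by 0.1 kcal/mol, which counts as about the same, both in electronic energy in the gas phase. The two ends of the path are separated by a reaction energy of 23.5 kcal/mol in electronic energy between the minima at the two ends of the path at B3LYP/def2-SVP//B3LYP-D3(BJ)/def2-SVP in the gas phase.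

Then come the two levels with the triple-zeta basis set. One of them yields a barrier in electronic energy above the minimum at the reactant end of the path at M06-2X/def2-TZVP//B3LYP-D3(BJ)/def2-SVP in the gas phase that comes to 81.2 kcal/mol. Here set against B3LYP-D3(BJ)/def2-SVP, M06-2X/def2-TZVP//B3LYP-D3(BJ)/def2-SVP raises the barrier, counted from the minimum at the reactant end of the path, by 3.5 kcal/mol, both in electronic energy in the gas phase. For the step as a whole it returns a reaction energy of 27.5 kcal/mol in electronic energy between the minima at the two ends of the path at M06-2X/def2-TZVP//B3LYP-D3(BJ)/def2-SVP in the gas phase.

The remaining level has a barrier in electronic energy above the minimum at the reactant end of the path at ωB97M-V/def2-TZVP//B3LYP-D3(BJ)/def2-SVP in the gas phase that comes to 80.2 kcal/mol. Beside it stands a reaction energy of 26.2 kcal/mol in electronic energy between the minima at the two ends of the path at ωB97M-V/def2-TZVP//B3LYP-D3(BJ)/def2-SVP in the gas phase. And for the shift, set against B3LYP-D3(BJ)/def2-SVP, ωB97M-V/def2-TZVP//B3LYP-D3(BJ)/def2-SVP raises the barrier, counted from the minimum at the reactant end of the path, by 2.4 kcal/mol, both in electronic energy in the gas phase.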